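The reactant `C[CH:8]1[CH2:6][CH2:3][O:1]1` is a ring of four atoms: the oxygen O1, the carbon C8, and the two methylene carbons C6 and C3. C8 carries a methyl group and one hydrogen, and it is bonded to O1 on one side and to C6 on the other. C3 is bonded to O1 and to C6 and bears hydrogens alone. The products are `CC=O` and `C=C`.

Which bonds must change to get there? The ring is cut at two opposite sides. C8-C6 breaks and C3-O1 breaks. The two sides that remain stay inside the fragments: C8-O1 rises to a double bond in the aldehyde, and C3-C6 rises to a double bond in the alkene.

What would one expect from the structures alone? The forecaster reasoned that a ring of this size should resist giving up both bonds in one motion, so that the two cleavages would come in sequence over one saddle point. It reasoned that C8 could carry an open valence or a positive charge best, since the methyl group and a lone pair of O1 would both support it. Cutting at C3-O1 would, in the forecaster's view, leave the open valence on oxygen and on an unsubstituted carbon. The forecaster concluded that C8-C6 would therefore go before C3-O1. It expected a saddle point advanced in the carbon-carbon cleavage with the carbon-oxygen bond still waiting, and so central overall. It expected a flat stretch beyond the saddle point where the second bond would go, giving a path in two stages. The forecaster thought that the climb would cost about a whole carbon-carbon bond, since the new double bonds would pay back only afterwards.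

Now the path itself, with two conventions stated beforehand. On the energies, what follows is electronic energy at B3LYP-D3(BJ)/def2-SVP in the gas phase wherever nothing else is named, with each barrier counted from the minimum at the reactant end of the path. On the electronic measures, charges are IAO charges and bond orders are Wiberg bond orders in the IAO basis.

Where do the two ring bonds stand near the start of the stretch? In the calculation, at 4% of the stretch of the path in which the bonds change the electronic energy at B3LYP-D3(BJ)/def2-SVP in the gas phase is 19.3 kcal/mol above the minimum at the reactant end of the path, with C8-C6 at 1.69 Å (bond order 0.95), C3-O1 at 1.66 Å (0.89).

The next place to look at the same two bonds is the top of the profile. There, at 57% of that stretch the energy is 64.6 kcal/mol, with C8-C6 at 2.02 Å (bond order 0.43), C3-O1 at 1.99 Å (0.39). C3-O1 and C8-C6 are about equally far along at the transition state. The forecast that the carbon-oxygen bond would still be waiting there does not hold.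

How do the two cleavages run along the whole stretch? For the carbon-carbon bond, C8-C6 reaches half of its change at 54% of the stretch of the path in which the bonds change, and for the carbon-oxygen bond, C3-O1 reaches half of its change at 53% of that stretch. As for the sequence, the blind forecast that C8-C6 would change before C3-O1 along the path stays open: the calculation does not settle it.

Where does the saddle point sit among the bond changes? The forecast that the transition state would be central holds: judged by how far the bond changes have come, the transition state is central.

What is the form of the profile from one end to the other? Concerning its shape, the forecast that the path would run in two stages does not hold: the path has a single stage.

How high is the climb? The path's own top corresponds to a barrier in electronic energy above the minimum at the reactant end of the path at B3LYP-D3(BJ)/def2-SVP in the gas phase that comes to 64.6 kcal/mol. An energy evaluation on the same geometries yields a barrier in electronic energy above the minimum at the reactant end of the path at ωB97M-V/def2-TZVP//B3LYP-D3(BJ)/def2-SVP in the gas phase that comes to 66.3 kcal/mol. For the height, the blind forecast of 62.0 kcal/mol for the barrier in electronic energy above the minimum at the reactant end of the path at B3LYP-D3(BJ)/def2-SVP in the gas phase came out 2.6 kcal/mol too low.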